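`C[C:2](=[S:7])[O:5][c:3]1ccccc1C1OCCO1`

With C3-S7 to be made and C3-O5 to be broken in `C[C:2](=[S:7])[O:5][c:3]1ccccc1C1OCCO1>>C[C:2]([S:7][c:3]1ccccc1C1OCCO1)=[O:5]`, what does the step do at each reacting atom, and what does its barrier say for a next step of its class?

As drawn, from left to right, this step is a 1,3 shift of an aryl group from oxygen to sulfur in O-aryl thiono compounds.

C3-S7 forms and C3-O5 breaks; O5-C2 rises to a double bond and C2-S7 drops to a single bond. The reactant is a thiono ester of acetic acid: C2 carries a methyl group, a double bond to S7 and a single bond to O5, and O5 links C2 to C3 of a benzene ring. S7 is a terminal atom, bonded to C2 alone, whereas O5 is bonded to two carbons, C2 and C3. The reacting atoms make up the chain C3, O5, C2, S7, with C3 and S7 at its two ends. C3 is a carbon of the six-membered benzene ring, and the ring carbon next to it carries a cyclic acetal. That acetal is a five-membered ring of three carbons and two oxygens, attached through the carbon that stands between its two oxygens and bears one hydrogen. The product is a thiol ester: S7 now bridges C2 and C3, and O5 is a terminal carbonyl oxygen on C2.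

Counted from the reactant at its lowest located minimum: electronic energies, gas phase, geometries from B3LYP-D3(BJ)/def2-SVP throughout. This step's barrier is 41.6 kcal/mol at B3LYP-D3(BJ)/def2-SVP and 39.6 kcal/mol at B3LYP-D3(BJ)/def2-TZVP: it moves by -2.0 kcal/mol. In its class 253 steps are computed alike, median move -2.3 kcal/mol; eight of ten of those steps lie between -2.5 kcal/mol and -1.9 kcal/mol: this step lies inside that span. Take the barrier at B3LYP-D3(BJ)/def2-SVP of a next step computed alike and add the median of its class; the barrier at B3LYP-D3(BJ)/def2-TZVP should lie within 0.4 kcal/mol of that: in eight of ten cases or more a counted step stayed within the allowance. Left as it stands, this step's 41.6 kcal/mol at B3LYP-D3(BJ)/def2-SVP lies 2.0 kcal/mol from its barrier at B3LYP-D3(BJ)/def2-TZVP; the sum comes to 39.3 kcal/mol with the median, 0.3 kcal/mol away: within the allowance. The 253 steps counted include this step.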